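`CC(C)/[CH:5]=[CH:7]/[CH2:6][B:9]1OCCO1>>CC(C)[C@@H:5]([CH:7]=[CH2:6])[B:9]1OCCO1`

`Brc1ccc(/[CH:5]=[CH:7]/[CH2:6][B:9]2OCCO2)cc1>>Brc1ccc([C@H:5]([CH:7]=[CH2:6])[B:9]2OCCO2)cc1`

The two reactions shown share their class: either one, taken from left to right as drawn, is a 1,3-borotropic shift of an allylboron compound.

Same in both the isopropyl member and the 4-bromophenyl member: the boron end and the three-carbon chain. B9 sits in a five-membered ring with two oxygens and two methylene carbons, and the chain is C5, C7, C6. Left-hand side of each: C6 is a methylene carbon holding B9, while C5 and C7 share a double bond, drawn trans. Right-hand side of each: B9 is on C5, C6 is a terminal methylene, and C5 is a stereocentre, drawn with one configuration.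

Bond changes, once for both: B9-C5 forms and B9-C6 breaks. C6-C7 rises to a double bond, and C7-C5 drops to a single bond.

Now the one group that differs. In the isopropyl member, C5 bears an isopropyl group, attached through its central carbon, which holds two methyl groups. In the 4-bromophenyl member, C5 bears a six-membered aromatic ring, attached through one ring carbon, with the bromine on the ring carbon opposite it. On both sides this group stands directly on C5, itself an atom whose bonds change. C6 lies two bonds away from C5, through C7.

One definition serves both members: right-hand side less left-hand side, taken between the reactant and the product, each at its lowest located minimum; which member has the lower, that is the more negative, reaction energy is said only for differences above 1.0 kcal/mol; what is compared throughout is the electronic reaction energy at B3LYP-D3(BJ)/def2-SVP; reactants and products keep their gas-phase structures, and the solvent model is applied to these in a single-point calculation.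

In the gas phase, 2.2 kcal/mol is computed as the reaction energy of the isopropyl member, 6.1 kcal/mol as that of the 4-bromophenyl member; the isopropyl member's reaction energy is the lower of the two, by 3.9 kcal/mol.

In a conductor-like polarizable continuum model of toluene the isopropyl member shows a reaction energy of 2.2 kcal/mol, the 4-bromophenyl member one of 6.3 kcal/mol; the isopropyl member's reaction energy is the lower of the two, by 4.1 kcal/mol.

Run the 4-bromophenyl member's reaction forwards and the isopropyl member's backwards, on paper: the energy of that exchange is the 4-bromophenyl member's reaction energy less the isopropyl member's.

The isopropyl member's reaction energy shifts by 0.0 kcal/mol between the gas phase and the conductor-like model of toluene; the 4-bromophenyl member's shifts by +0.2 kcal/mol; the difference reads +3.9 kcal/mol in the gas phase and +4.1 kcal/mol in the conductor-like model of toluene and so changes by 0.2 kcal/mol.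

In this class, where 88 pairs of 89 reactions are counted, a pair's difference changes by a median of 0.2 kcal/mol, against 0.2 kcal/mol for a reaction energy alone, both as sizes; in eight pairs out of ten the change is 0.4 kcal/mol or less; a lower member can be named in the gas phase in 69 pairs: in the conductor-like model of toluene the same member is lower in 69, the other in none, and the call is too close in none; that count includes this pair.

In the case of one more pair from this class, the difference in the conductor-like model of toluene can be put equal to the one in the gas phase, a rule that is off by 0.4 kcal/mol or less eight times out of ten; in 69 of the 69 ranked pairs the lower member stays the same; in this class one reaction energy alone shifts no more than a difference changes: 0.2 kcal/mol against 0.2 kcal/mol in the median; whether the continuum model is right in itself, these counts do not say.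

Carried over unchanged, this pair's difference would be off by 0.2 kcal/mol, within the 0.4 kcal/mol allowed; and the isopropyl member keeps the lower reaction energy from the gas phase to the conductor-like model of toluene.

How often such an estimate holds was counted on some computed cases of the class; for further cases it may hold less often.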